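On the left of `CC[N+:8](=[CH2:1])[O-:7].CN(C)C(=O)[C:6]#[N:2]>>CC[N:8]1[CH2:1][N:2]=[C:6](C(=O)N(C)C)[O:7]1`, an ethyl group sits on N8, the nitrogen between the reacting atoms C1 and O7, and a dimethylamide group sits on C6, the reacting carbon of the cyano group. The step drawn here, read from left to right, is a 1,3-dipolar cycloaddition of a nitrone to a nitrile.

What is each molecule? The nitrone `[CH2:1]=[N+:8]([O-:7])CC` has a methylene end, C1, double-bonded to N8, which carries a formal positive charge; O7, single-bonded to N8, carries a formal negative charge. The nitrile `CN(C)C(=O)[C:6]#[N:2]` has a triple bond between C6 and N2. The product `CC[N:8]1[CH2:1][N:2]=[C:6](C(=O)N(C)C)[O:7]1` is one neutral molecule built round a ring of five atoms: O7, N8, C1, N2 and C6.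

Which bonds are new on the product side, and which are gone? Two bonds form: C1-N2 joins the methylene carbon to the nitrile nitrogen, and O7-C6 joins the nitrone oxygen to the nitrile carbon. C1-N8 drops to a single bond, and N2-C6 drops from a triple to a double bond, the one double bond in the ring. No pair of labelled atoms loses its bond altogether, and the formal charges on N8 and O7 are gone.

One set of geometries, optimised at B3LYP-D3(BJ)/def2-SVP, serves both levels; each reaction energy is taken between the separate, relaxed molecules of the two sides; the comparison is of electronic energies in the gas phase. From B3LYP/def2-SVP to B3LYP-D3(BJ)/def2-SVP this step's reaction energy goes from -20.7 kcal/mol to -27.0 kcal/mol, a shift of -6.3 kcal/mol. Among the 67 steps counted for this class, the median shift is -5.8 kcal/mol and eight of ten fall between -6.9 kcal/mol and -4.8 kcal/mol; this step, one of those counted, lies inside that span. For a further step of this class, the reaction energy at B3LYP-D3(BJ)/def2-SVP is estimated as the one at B3LYP/def2-SVP less 5.8 kcal/mol; 1.1 kcal/mol is the margin, that span's farthest reach from its median; that margin is on the change of level alone. For this step the rule yields -20.7 kcal/mol less 5.8 kcal/mol, that is -26.5 kcal/mol; the calculation at B3LYP-D3(BJ)/def2-SVP has -27.0 kcal/mol, a gap of 0.5 kcal/mol, inside the margin.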